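`FC(F)(F)[C:5]([CH:3]=[CH2:4])=[O:2].CCO[CH:1]=[CH2:6]`

Start with the ring of six reacting atoms at the saddle point, the exo one with ethoxy as reference group: O2, C5, C3, C4, C1 and C6. Where do these atoms come from? From this reaction: `FC(F)(F)[C:5]([CH:3]=[CH2:4])=[O:2].CCO[CH:1]=[CH2:6]>>CCO[C@H:1]1[CH2:4][CH:3]=[C:5](C(F)(F)F)[O:2][CH2:6]1`. As drawn, from left to right, this step is a hetero-Diels-Alder reaction of a heterodiene with an alkene.

What is each molecule, then? You have a vinyl ketone in `[CH2:4]=[CH:3][C:5](=[O:2])C(F)(F)F`: C5 is the carbonyl carbon, double-bonded to O2 and bearing the trifluoromethyl group, and it is joined to C3, which is double-bonded to the methylene end C4. The heterodiene runs C4, C3, C5, O2. Its partner, `[CH2:6]=[CH:1]OCC`, is ethyl vinyl ether: C1 bears the ethoxy group and is double-bonded to the methylene end C6.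

Which bonds change? Two bonds form, C4-C1 and O2-C6. C1-C6, C4-C3 and C5-O2 each drop to a single bond, and C3-C5 rises to a double bond. What is new in the product? A ring with O2 as its one oxygen, where the ethoxy group now stands on a saturated C1 and the trifluoromethyl group on an alkene carbon bonded to that oxygen.

One level throughout, B3LYP-D3(BJ)/def2-SVP, gas phase, geometries and harmonic frequencies included; in this class two molecules meet at the saddle point; each barrier is taken from the separated molecules. The energy that vibrations keep at absolute zero, the zero-point energy, differs between starting point and saddle point: that difference is added to the electronic barrier. A correction of +2.1 kcal/mol leads from this step's barrier of 20.4 kcal/mol in electronic energy to 22.5 kcal/mol with zero-point energy. Among 153 steps of this class the correction runs from +1.4 kcal/mol to +2.0 kcal/mol in four cases of five, with +1.7 kcal/mol as its median; the step told here lies over that range. With only the electronic barrier of a further step in hand: add 1.7 kcal/mol, keep 0.3 kcal/mol as margin; at least four of five counted steps lay inside. The rule's answer for this step is 22.1 kcal/mol, the calculated barrier 22.5 kcal/mol; they part by 0.4 kcal/mol: outside the margin. B3LYP-D3(BJ)/def2-SVP puts this step's electronic barrier too low: on the same geometries ωB97M-V/def2-TZVP gives 28.4 kcal/mol.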